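What does the barrier of the step `C=[CH:6][NH2:9].N/[CH:1]=[CH:2]\O>>C=[CH:6][C@H:2](O)[CH:1](N)[NH2:9]` come to at two levels of theory on one set of geometries, and what does that leave to allow for on a next step of its class? As drawn, C6 of `C=[CH:6][NH2:9]` bears the amino nitrogen N9 and is joined by a double bond to a methylene end, while in `N/[CH:1]=[CH:2]\O` the doubly bonded carbons C1 and C2 bear an amino group and a hydroxyl group respectively, each with one hydrogen. The steps of one class all share one pattern of changing bonds between the same elements; in this step a carbon-carbon bond forms, a carbon-nitrogen bond forms, a carbon-nitrogen bond breaks and a carbon-carbon double bond becomes a single bond; the members are steps that start from two molecules, taken from a public data set and computed anew. The sorting looks at the changing bonds and at which of them share an atom, at nothing beyond in the molecules; the members hold up to 10 non-hydrogen atoms. The nitrogen N9 is the atom that changes partners: N9-C6 breaks, and C1-N9 forms at the carbon that bears the amino group of `N/[CH:1]=[CH:2]\O`. At the carbon with the hydroxyl group, C2-C6 forms, and C2-C1 drops to a single bond. At the saddle point the reacting atoms C1, C2, C6 and N9 form a ring of four atoms. The product has an unbranched chain of four carbons, with two amino groups on C1, and with the hydroxyl group and the vinyl group on C2, now a stereocentre. Gas phase, electronic energies, barriers from the separated molecules; the geometries come from B3LYP-D3(BJ)/def2-SVP. At B3LYP-D3(BJ)/def2-SVP this step's barrier is 58.6 kcal/mol, at ωB97M-V/def2-TZVP 61.8 kcal/mol: a move by +3.2 kcal/mol. Of its class 217 steps are computed alike: for them that move has a median of +3.7 kcal/mol, and eight of ten lie between +2.1 kcal/mol and +5.5 kcal/mol: this step lies inside that span. What carries over to a next step computed alike is the barrier at B3LYP-D3(BJ)/def2-SVP plus the class's median, with an allowance of 1.8 kcal/mol, as an estimate of the barrier at ωB97M-V/def2-TZVP: the sum lay that near in eight of ten or more of the steps counted. This step's own barriers, 58.6 kcal/mol at B3LYP-D3(BJ)/def2-SVP and 61.8 kcal/mol at ωB97M-V/def2-TZVP, differ by 3.2 kcal/mol; the class's median added gives a sum of 62.3 kcal/mol, 0.5 kcal/mol away: within the allowance. The 217 steps counted include this step.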